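`C=[C:7](C(C)N)[N+:8]#[C-:2]`

Student: If I swap the 1-aminoethyl group on C7 for a carbamimidoyl group, what happens to the isocyanide-to-nitrile step?

Tutor: Begin with what the two reactions share. In both, C7 is one end of a terminal carbon-carbon double bond, and it carries the isocyano group through N8, with C2 as the formally negative terminal carbon and N8 formally positive. In both, the group turns round. C7-C2 forms and C7-N8 breaks, and C2 stays triply bonded to N8 in the drawing on either side. The three reacting atoms, C7, N8 and C2, make a ring of three at the transition state. Written out for the 1-aminoethyl member, the step is `C=[C:7](C(C)N)[N+:8]#[C-:2]>>C=[C:7](C(C)N)[C:2]#[N:8]`, and for the carbamimidoyl member it is `[H]/N=C(\N)[C:7](=C)[N+:8]#[C-:2]>>[H]/N=C(\N)[C:7](=C)[C:2]#[N:8]`.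

Now the one change. The varied group sits directly on C7, the very atom that gives up one bond and takes on another. In one case the atom attached to C7 is a saturated carbon bearing a methyl and an amino group; in the other it is a carbon doubly bonded to one nitrogen and singly bonded to a second.

That leaves several things open. How high is each barrier? How far have the two changing bonds come at the saddle point? What charge sits on the reacting atoms there? Where does the step end?

Before any energy, a word on conventions: the level is ωB97M-V/def2-TZVP//B3LYP-D3(BJ)/def2-SVP in the gas phase and the energies are given in electronic energy, unless something else is named; a barrier is counted from the minimum at the reactant end of the path. On the height of the climb, the calculation gives that the barrier in electronic energy above the minimum at the reactant end of the path at ωB97M-V/def2-TZVP//B3LYP-D3(BJ)/def2-SVP in the gas phase of the carbamimidoyl member and that of the 1-aminoethyl member lie 0.2 kcal/mol apart, which counts as about the same.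

Next, the transition states themselves, for which by bond order is meant the Wiberg bond order in the IAO basis, by charge the IAO charge, at B3LYP-D3(BJ)/def2-SVP. The group stands on C7, and both changing bonds meet at that atom. On where the saddle point lies along the path, the calculation finds that the transition state is central in both members. For the bonds and for the two atoms nearest the change, it finds that the two members are about the same in the mean share of their change in bond order that the two forming and breaking bonds have made, the charge on C7, the charge on N8 and the synchronicity, all at the transition state.

The isocyanide carbon remains. The calculation puts a charge of -0.08 e on C2 at the transition state of the 1-aminoethyl member, and it puts a charge of -0.06 e on C2 at the transition state of the carbamimidoyl member.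

Then the end of the step. By the calculation, the reaction energy in electronic energy between the minima at the two ends of the path at ωB97M-V/def2-TZVP//B3LYP-D3(BJ)/def2-SVP in the gas phase for the 1-aminoethyl member, -18.8 kcal/mol, and that for the carbamimidoyl member, -19.7 kcal/mol, are about the same.

One more look, at the level of the geometries themselves. There the calculation gives a barrier for the 1-aminoethyl member of 41.1 kcal/mol in electronic energy above the minimum at the reactant end of the path at B3LYP-D3(BJ)/def2-SVP in the gas phase. Beside it stands a barrier for the carbamimidoyl member of 41.3 kcal/mol in electronic energy above the minimum at the reactant end of the path at B3LYP-D3(BJ)/def2-SVP in the gas phase.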